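The opening question on seeing `CN(C)C(=O)[C@H:4]([C:9](=[O:1])[O-:6])[N+:3](=O)[O-]>>CN(C)C(=O)[CH:4]=[N+:3]([O-])[O-].[C:9](=[O:1])=[O:6]` is where the electron pair left on C4 goes. The step drawn here, read from left to right, is a loss of carbon dioxide from a nitroacetate anion. In the drawn reactant, C4 carries the dimethylamide group, the nitro group through N3 and the carboxylate carbon C9. On the product side, C4 is doubly bonded to N3, the nitro N=O bond has dropped to a single bond, and C9 has left as carbon dioxide, with O6-C9 now a double bond.

The forecaster reasoned that the pair would flow into the nitro group and that a carbon-nitrogen double bond would result. It reasoned that the nitro group and the neighbouring amide carbonyl should both pull charge away from the carbon as the bond stretched. The forecaster argued that a neutral leaving group and a delocalized charge in the product should ease the climb. It thought the acceptor at N3 should lower the barrier as well. The forecaster reasoned that breaking a carbon-carbon sigma bond should still cost energy, and that the carboxylate should lose solvation as it flattened. The forecaster pictured the breaking bond stretched beyond its normal length at the top of the climb, with the carbon dioxide fragment still bent. It judged that the bond would be partly gone while planarity at the carbon was still developing. The forecaster concluded that the transition state would be central.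

Now the calculation. Along the path the bonds change in one stage. The transition state is s-trans: the non-reacting carbonyl group on C4 has its oxygen on the side of its bond to C4 away from the forming double bond C4-N3. The optimised structures have C9-C4 at 1.58 Å at the reactant end of the path and C9-C4 at 2.17 Å at the transition state. The forecast of 2.12 Å for C9-C4 proved 0.05 Å too short, which counts as a hit.

What does the climb cost? Unless something else is named, barriers are counted from the reactant at its lowest located minimum and given in electronic energy, in a conductor-like polarizable continuum model of water, at ωB97M-V/def2-TZVP//B3LYP-D3(BJ)/ma-def2-SVP (with p functions on hydrogen); the geometries were optimised in that medium too. The barrier, counted from the reactant at its lowest located minimum, rises by 10.9 kcal/mol on the way from the gas phase into a conductor-like polarizable continuum model of water, at B3LYP-D3(BJ)/ma-def2-SVP (with p functions on hydrogen), both on the geometries optimised in a conductor-like polarizable continuum model of water, in electronic energy. Keeping the structures of the saddle point and of the minima on both sides as B3LYP-D3(BJ)/ma-def2-SVP (with p functions on hydrogen) gave them, the barrier in electronic energy above the reactant at its lowest located minimum in a conductor-like polarizable continuum model of water is 13.0 kcal/mol at B3LYP-D3(BJ)/ma-def2-SVP (with p functions on hydrogen), 10.9 kcal/mol at B3LYP-D3(BJ)/def2-TZVP, 13.7 kcal/mol at PBE0-D3(BJ)/def2-TZVP, 15.4 kcal/mol at ωB97X-D/def2-TZVP and 16.0 kcal/mol at ωB97M-V/def2-TZVP. On the height of the climb, the blind forecast of 21.0 kcal/mol for the barrier in electronic energy above the reactant at its lowest located minimum at ωB97M-V/def2-TZVP//B3LYP-D3(BJ)/ma-def2-SVP (with p functions on hydrogen) in a conductor-like polarizable continuum model of water proved 5.0 kcal/mol too high. For the step as a whole the calculation has a reaction energy of 8.3 kcal/mol in electronic energy between the separate, relaxed molecules of the two sides at ωB97M-V/def2-TZVP//B3LYP-D3(BJ)/ma-def2-SVP (with p functions on hydrogen) in a conductor-like polarizable continuum model of water.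

How far have the bonds come at the top? Bond orders are Wiberg bond orders in the IAO basis and charges are IAO charges, at B3LYP-D3(BJ)/ma-def2-SVP (with p functions on hydrogen). The carboxylate carbon carries C9 with a charge of 0.54 e at the reactant end of the path and then C9 with a charge of 0.63 e at the transition state. The carbon it leaves carries C4 with a charge of -0.17 e at the reactant end of the path and then C4 with a charge of -0.28 e at the transition state. The breaking bond shows C9-C4 with a bond order of 0.29. The departing group has O6-C9 with a bond order of 1.77 and C9-O1 with a bond order of 1.76, and the nitro side has C4-N3 with a bond order of 1.20. C9-C4 has made 66% of its change in bond order. The blind forecast that the transition state would be central does not hold: this is a late transition state.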